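I look at the drawn structures first. The diene is `F[C:9]([CH:3]=[CH2:4])=[CH2:6]`. Fluorine stands on C9, an inner carbon of the diene. C9 is bonded to the methylene end C6 and to C3, and C3 carries the other methylene end, C4. The dienophile is `COC(=O)[C:2](CO)=[CH2:7]`. Its C2 bears an ester group and a hydroxymethyl group. Its other alkene carbon, C7, is a plain methylene. So one end of the dienophile carries two groups and the other end carries none.

Now the fork. Two bonds must form, and there are two ways to pair the ends. In `F[C:9]([CH:3]=[CH2:4])=[CH2:6].COC(=O)[C:2](CO)=[CH2:7]>>COC(=O)[C@@:2]1(CO)[CH2:4][CH:3]=[C:9](F)[CH2:6][CH2:7]1`, C4 meets C2 and C6 meets C7, and the name is para. In `F[C:9]([CH:3]=[CH2:4])=[CH2:6].COC(=O)[C:2](CO)=[CH2:7]>>COC(=O)[C@@:2]1(CO)[CH2:6][C:9](F)=[CH:3][CH2:4][CH2:7]1`, C4 meets C7 and C6 meets C2, and the name is meta. Either way C3-C9 rises to a double bond. C4-C3 drops to a single bond, C9-C6 drops to a single bond, and C2-C7 drops to a single bond. The product ring has six atoms as drawn. Each pairing comes in two forms, named endo and exo. That makes four paths from the same two molecules: endo meta, endo para, exo para and exo meta.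

What would a forecaster say from these structures alone? The forecaster reasoned that fluorine on C9 would act as a weak donor. It expected the coefficient at C6 to be raised more than the one at C4. The forecaster thought that the dienophile would have its largest coefficient at C7. The forecaster expected that matching these two ends would put both para paths below both meta paths. The forecaster reasoned that the ester group in the endo position could overlap with the diene, and it expected that endo would lie slightly below exo within each pair. It judged that the para-meta gap would outweigh the endo-exo gap.

Now I need energies: energies are given in electronic energy at ωB97M-V/def2-TZVP//B3LYP-D3(BJ)/def2-SVP in the gas phase, unless something else is named, and a barrier is counted from the separated molecules. The blind forecast that the barriers would rise in the order the endo para path, the exo para path, the endo meta path and the exo meta path stays open: the calculation does not settle it: in rising order of the barrier in electronic energy above the separated molecules at ωB97M-V/def2-TZVP//B3LYP-D3(BJ)/def2-SVP in the gas phase: the exo para path, 18.9 kcal/mol, and the endo para path, 19.0 kcal/mol, and the endo meta path, 19.2 kcal/mol, and the exo meta path, 19.6 kcal/mol, about the same.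

I take the para pair on its own. The barrier in electronic energy above the separated molecules at ωB97M-V/def2-TZVP//B3LYP-D3(BJ)/def2-SVP in the gas phase of the exo para path and that of the endo para path lie 0.1 kcal/mol apart, which counts as about the same. The exo para path and the endo para path lie too close to name a winner. Over all four paths I get a range of 0.7 kcal/mol between the lowest and the highest value of the barrier in electronic energy above the separated molecules at ωB97M-V/def2-TZVP//B3LYP-D3(BJ)/def2-SVP in the gas phase in the series.

Next I go to the transition states. On all four paths the reacting atoms form a ring of six atoms, with the ester carbonyl group s-cis to the reacting C2-C7 double bond. Bond orders are Wiberg bond orders in the IAO basis, at B3LYP-D3(BJ)/def2-SVP.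

I begin with the endo meta path. At the transition state of the endo meta path, C4-C7 is further along than C6-C2. C4-C7 stands at 46% of its change in bond order at the transition state of the endo meta path, and C6-C2 stands at 24% of its change in bond order. I note a synchronicity of 0.69 at the transition state of the endo meta path.

Now the endo para path. At the transition state of the endo para path, C6-C7 is further along than C4-C2. C6-C7 stands at 46% of its change in bond order at the transition state of the endo para path, and C4-C2 stands at 22% of its change in bond order. I note a synchronicity of 0.65 at the transition state of the endo para path.

The exo para path is next. C6-C7 is further along than C4-C2 at the transition state of the exo para path. C6-C7 stands at 43% of its change in bond order at the transition state of the exo para path, and C4-C2 stands at 24% of its change in bond order. Here I find a synchronicity of 0.72 at the transition state of the exo para path.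

Then the exo meta path. C4-C7 is further along than C6-C2 at the transition state of the exo meta path. C4-C7 stands at 43% of its change in bond order at the transition state of the exo meta path, and C6-C2 stands at 24% of its change in bond order. Here I find a synchronicity of 0.72 at the transition state of the exo meta path.

I step back to the position on the path. The transition state is early in all four paths.

What about the products? In rising order of the reaction energy in electronic energy between the separate, relaxed molecules of the two sides at ωB97M-V/def2-TZVP//B3LYP-D3(BJ)/def2-SVP in the gas phase: the endo meta path, -47.6 kcal/mol, and the endo para path, -47.6 kcal/mol, and the exo meta path, -47.6 kcal/mol, and the exo para path, -47.6 kcal/mol, about the same.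

I take one more look at the same four saddle points. The endo meta path has a barrier on the endo meta path of 10.4 kcal/mol in electronic energy above the separated molecules at B3LYP-D3(BJ)/def2-SVP in the gas phase. The endo para path shows a barrier on the endo para path of 10.2 kcal/mol in electronic energy above the separated molecules at B3LYP-D3(BJ)/def2-SVP in the gas phase. The exo para path comes to a barrier on the exo para path of 12.5 kcal/mol in electronic energy above the separated molecules at B3LYP-D3(BJ)/def2-SVP in the gas phase. The exo meta path has a barrier on the exo meta path of 11.3 kcal/mol in electronic energy above the separated molecules at B3LYP-D3(BJ)/def2-SVP in the gas phase.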